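Which bonds have to be made and broken, between which labelled atoms, in `CC[C@@H]1[C@@H](C)[C@H:6]2[C:7](=O)[O:1][C@@H:8]1[CH:3]=[CH:9]2>>O=[C:7]=[O:1].CC[C@@H]1[C@@H](C)[CH:6]=[CH:9][CH:3]=[CH:8]1`?

As drawn, from left to right, this step is a retro-Diels-Alder loss of carbon dioxide from the bicyclic adduct of a 2-pyrone and an alkene.

The bonds to break are C6-C7 and C8-O1; the bonds to be made are second bonds between atoms already joined. The reactant is a bicycle with bridgehead carbons C6 and C8, each carrying one hydrogen and linked by three bridges of two atoms each. One bridge is the ester link, in which C7 bears the carbonyl oxygen and O1 is bonded to C8. Another is the double bond between C3 and C9, with C9 bonded to C6 and C3 bonded to C8. The third is a saturated pair of carbons: the one bonded to C6 bears a methyl group, and the one bonded to C8 bears an ethyl group. C7 and O1 leave with the carbonyl oxygen as carbon dioxide, in which O1-C7 rises to a double bond. The other product is a cyclohexadiene, a six-membered ring: C6-C9 and C3-C8 each rise to a double bond, and C9-C3 drops to a single bond.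

The level is B3LYP-D3(BJ)/def2-SVP throughout, and the kind of energy is electronic; a solvent model enters by single points alone, on the geometries optimised in the gas phase; barriers are heights above the reactant at its lowest located minimum. This step's barrier is 29.7 kcal/mol in a conductor-like polarizable continuum model of acetonitrile and 30.1 kcal/mol in the SMD (solvation model based on density) continuum model of acetonitrile: a change of +0.4 kcal/mol. Across the 400 steps counted in this class, the shifts centre on a median of +0.3 kcal/mol, with eight of ten inside +0.1 kcal/mol to +0.4 kcal/mol; this step, itself counted, lies at the upper edge of that span. Should a further step of the class come up, the barrier in the SMD model of acetonitrile is estimated as the one in the conductor-like model of acetonitrile plus 0.3 kcal/mol, plus or minus 0.2 kcal/mol, the farthest that the span runs from its median; the margin speaks of the shift alone and leaves open whether either model is right; with 0.2 kcal/mol of margin on 0.3 kcal/mol, eight cases of ten share the sign of the shift, while its size runs from +0.1 kcal/mol to +0.4 kcal/mol. On the present step 29.7 kcal/mol plus 0.3 kcal/mol comes out at 30.0 kcal/mol; the calculation in the SMD model of acetonitrile gives 30.1 kcal/mol, and that leaves 0.1 kcal/mol, inside the margin; without the 0.3 kcal/mol of the rule the gap is 0.4 kcal/mol.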